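`C[S@:4]([CH2:1][C:3](c1cccnc1)=[CH2:7])=[O:8]>>C[S:4][O:8][CH2:7][C:3](c1cccnc1)=[CH2:1]`

`C[S@:4]([CH2:1][C:3](C=O)=[CH2:7])=[O:8]>>C[S:4][O:8][CH2:7][C:3](C=O)=[CH2:1]`

As drawn, from left to right, either reaction is a [2,3]-sigmatropic rearrangement of an allylic sulfoxide or selenoxide (the Mislow-Evans type).

In the 3-pyridyl member and the formyl member alike, the reactant is an allylic methyl sulfoxide: S4 carries a methyl group, O8 and the methylene carbon C1, and C1 is joined to C3, which is double-bonded to the terminal methylene carbon C7. In both reactions the new bond C7-O8 forms and the bond C1-S4 breaks. C3-C1 rises to a double bond, C7-C3 drops to a single bond, and S4-O8 drops to a single bond. The reacting atoms form a ring of five atoms at the transition state. The one group that is changed is the substituent on C3. The 3-pyridyl member carries a pyridine ring there, bonded through the ring carbon one atom removed from the ring nitrogen; the formyl member carries an aldehyde group, bonded through its carbonyl carbon. C3 itself neither gains nor loses a bond as drawn, and it stands next to C1 and C7, the two carbons that do. Each product is a sulfenate ester: S4 keeps its methyl group and is bonded to O8, O8 is bonded to C7, and C3, still bearing the varied group, carries C1 as a terminal methylene group.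

At 1.0 kcal/mol or less a gap counts as too close to call; all barriers here come from one level, B3LYP-D3(BJ)/def2-SVP, in the gas phase; either member's barrier starts from the reactant at its lowest located minimum; both kinds of energy rest on the geometries computed at B3LYP-D3(BJ)/def2-SVP, and the harmonic frequencies are computed there too; for the free energies every molecule counts as an ideal gas at 1 atm and 298.15 K.

In electronic energy one finds a barrier of 14.3 kcal/mol for the 3-pyridyl member and of 13.2 kcal/mol for the formyl member; the gap is 1.1 kcal/mol, and the lower barrier is the formyl member's.

For the 3-pyridyl member the barrier in free energy is 13.8 kcal/mol, for the formyl member it is 12.9 kcal/mol: 0.9 kcal/mol apart, and so too close to call.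

With the change of the kind of energy the 3-pyridyl member's barrier moves by -0.5 kcal/mol and the formyl member's by -0.3 kcal/mol; with its sign, as the formyl member's barrier less the 3-pyridyl member's, the gap reads -1.1 kcal/mol and then -0.9 kcal/mol: a move of 0.2 kcal/mol.

With 156 pairs of 125 reactions of this class counted, 0.3 kcal/mol is the median size of a barrier's move and 0.4 kcal/mol that of a gap's; eight of ten gaps move by 0.9 kcal/mol or less; where the gap is called in electronic energy, in 86 pairs, the order holds in free energy in 76, turns in none and is too close to call in 10; this pair is one of those counted.

Should a further pair of this class come up, the estimate of the gap in free energy is the gap in electronic energy, to within 0.9 kcal/mol in eight cases of ten; a barrier by itself moves by 0.3 kcal/mol in the median, no further than a gap (0.4 kcal/mol); the 0.9 kcal/mol comes from the spread of the gaps' moves and holds nothing of the error of the harmonic treatment.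

Here the gap moves by 0.2 kcal/mol and so lies within the 0.9 kcal/mol that eight of ten keep; the order of the two is called in electronic energy and too close to call in free energy.

How often such an estimate holds was counted on some computed cases of the class; for further cases it may hold less often.

The def2-SVP basis is too small for the bonds of oxidised sulfur. Outside that comparison, on the same geometries, the more reliable ωB97M-V/def2-TZVP gives electronic barriers of 26.4 kcal/mol for the 3-pyridyl member and 24.2 kcal/mol for the formyl member. In free energy, by the same corrections as above, they become 25.9 kcal/mol for the 3-pyridyl member and 23.9 kcal/mol for the formyl member, so there the formyl member has the lower barrier.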